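Two bonds are at stake in `[O-:3][c:4]1nnc(o1)-c1ccccc1Nc1cccc(c1C)C.[CH3:8][Cl:1]>>c1(o[c:4]([O:3][CH3:8])nn1)-c1c(cccc1)Nc1cccc(c1C)C.[Cl-:1]`: O3-C8 forms and C8-Cl1 breaks. As drawn, the step is a substitution of halide by an aryloxide. What can be read off the drawing is short. In the substrate O3 carries the formal negative charge and sits on C4 of a five-membered ring, which also holds two nitrogens and a ring oxygen; in the chloromethane C8 bears three hydrogens and Cl1; in the products the methyl group stands on O3 and Cl1 is a chloride anion. What has to be known now? How high is the saddle point between these two sides? Is that height one number, or several? Which kind of energy is being quoted, and from which zero is it counted? A sceptic asks for the terms of any height before its value: the scale is gas-phase electronic energy, from the isolated molecules, if nothing else is said. The source of the energies and structures is the neural network potential OrbMol v2. With those terms named, what is the plain height? The reactants face a 12.6 kcal/mol barrier in electronic energy above the isolated molecules. Does that figure stand once the energy includes vibrations and the standard state? The treatment of low modes after Grimme gives each vibration an entropy between that of a harmonic oscillator and that of a free rotor, closer to the rotor the softer the vibration, while zero-point energy and enthalpy stay harmonic. In that kind of energy the same saddle point carries a 24.6 kcal/mol barrier in free energy (1 atm, 298 K, low modes treated after Grimme) above the separated molecules. Set side by side, free energy in place of electronic energy lifts the barrier measured from the isolated molecules by 12.0 kcal/mol. And the zero itself: must it be the molecules apart? Two partners can also be counted from the pair they form when held together. For that pair the saddle point carries a 20.9 kcal/mol barrier in electronic energy above the partners' complex. How far apart do the two zeros lie? From the complex of the two partners the electronic barrier is 8.3 kcal/mol higher than from the isolated molecules. One check remains: what does free energy give for that same pair? The calculation puts it at a 23.3 kcal/mol barrier in free energy above the two partners' complex. The path started from one initial conformer. The potential stands in for ωB97M-V with def2-TZVPD.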